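The question is how far along its path the saddle point of this step lies, and where that position stands among steps of the same class.

The alkyne `FC(F)(F)c1ccc([C:9]#[CH:7])cc1` is terminal: C7 bears one hydrogen, and C9 bears an aryl ring whose trifluoromethyl group stands para to the ring carbon joined to C9. The borane `C[B:4](C)[Cl:1]` has three substituents on B4: two methyl groups and Cl1. So one reacting carbon carries a hydrogen, the other carries the substituted ring, and the boron carries two methyl groups beside its chlorine. The whole reaction as drawn is `FC(F)(F)c1ccc([C:9]#[CH:7])cc1.C[B:4](C)[Cl:1]>>C[B:4](C)/[C:9](c1ccc(C(F)(F)F)cc1)=[CH:7]\[Cl:1]`. The step drawn here, read from left to right, is a haloboration of an alkyne, boron and the halogen adding to one side over four centres.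

The account of the step concerns four atoms: C9, C7, B4 and Cl1. Two bonds form and one breaks. C9-B4 forms, joining boron to the alkyne carbon that holds the aryl ring. C7-Cl1 forms, placing chlorine on the alkyne carbon that holds the hydrogen. B4-Cl1 breaks, so the chlorine ends up on carbon and the boron keeps its two methyl groups. C9-C7, a triple bond in the alkyne, stands as a double bond in the product.

The product `C[B:4](C)/[C:9](c1ccc(C(F)(F)F)cc1)=[CH:7]\[Cl:1]` can be read atom by atom. C9 now carries three groups: the dimethylboryl group, the aryl ring and C7 through the double bond. C7 carries Cl1 and its hydrogen. B4 is bonded to three atoms on both sides of the arrow: two methyl carbons and Cl1 in the borane, two methyl carbons and C9 in the product. As drawn, B4 and Cl1 stand cis across C9-C7. The hydrogen stays on C7, the aryl ring stays on C9, and the trifluoromethyl group stays on the ring, para to the carbon joined to C9. Two molecules enter the step as drawn, and one molecule leaves it.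

At B3LYP-D3(BJ)/def2-SVP in the gas phase: electronic energies, counted from the complex of the two partners; a bond's progress is the share made of its change in Wiberg bond order between the path's two ends. This step's barrier is 25.1 kcal/mol and its reaction energy -6.8 kcal/mol. At the saddle point C9-B4 measures 1.76 Å (bond order 0.56), C7-Cl1 measures 2.36 Å (bond order 0.30) and B4-Cl1 measures 2.02 Å (bond order 0.71). 43%: so far, on the mean, the three forming and breaking bonds have come at the saddle point; over 35 steps of the class, computed alike, the median is 41%, and the middle eight tenths run from 36% to 46%: this step lies inside that span. Up to a reaction energy of -12.2 kcal/mol, their median, these steps make up the more downhill half, with saddle points at a median of 40%; the other half at 43%: in this class the bonds have come less far at the saddle points of the more downhill steps; this step is of the less downhill half. Over 167 classes computed alike the classes' saddle points lie at a median of 26% in the most downhill third of the classes, by their median reaction energies (-107.9 kcal/mol to -35.0 kcal/mol), of 39% in the middle third and of 51% in the third at the uphill end (-7.8 kcal/mol to +38.4 kcal/mol); this step's class, at -12.2 kcal/mol, stands in the middle third; for related steps textbooks know this direction, the more downhill the earlier the saddle point, as the Hammond postulate. A next step of this step's class has 5 points to allow for around the class's median: eight of ten or more of its steps keep within that; less far the more downhill that next step is.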